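`C=C[N:4]=[N+:8]=[N-:2].C[C:9](C)=[CH2:5]>>C=C[N:4]1[N:8]=[N:2][CH2:5][C:9]1(C)C`

`C[N:4]=[N+:8]=[N-:2].C[C:9](C)=[CH2:5]>>C[N:4]1[N:8]=[N:2][CH2:5][C:9]1(C)C`

The pair shown is made of two reactions of a single class: each time, from left to right as drawn, a 1,3-dipolar cycloaddition of an azide to an alkene.

A vinyl group on N4 in the vinyl member and a methyl group on N4 in the methyl member are the single change between the two structures. On the left-hand side, the vinyl member has vinyl azide and isobutene, the methyl member methyl azide and isobutene. In each azide, the chain N4, N8, N2 carries formal charges on N8 and N2; in isobutene, C9 bears two methyl groups and C5 is the methylene end, joined to C9 by a double bond. The right-hand side of each member is a single molecule, with a five-membered ring of N4, N8, N2, C5 and C9. Two bonds form, N4-C9 and N2-C5. N4-N8 drops to a single bond, C9-C5 drops to a single bond, and the formal charges are gone. On both sides of each reaction, the changed group sits on N4, an atom whose bonds change; in the ring, N4 is bonded to N8 and C9.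

For both members the reaction energy is taken between the separate, relaxed molecules of the two sides, right-hand side less left-hand side; which member has the lower, that is the more negative, reaction energy is said only for differences above 1.0 kcal/mol; the reaction energies compared are electronic ones, from the single level B3LYP-D3(BJ)/def2-SVP; structures are not part of the comparison: reactants and products are the gas-phase ones in both media.

Taken in the gas phase, the reaction energy is -28.4 kcal/mol in the vinyl member's case and -27.8 kcal/mol in the methyl member's: a difference of 0.6 kcal/mol, too close to call.

In a conductor-like polarizable continuum model of acetonitrile, -30.8 kcal/mol is computed as the reaction energy of the vinyl member, -29.7 kcal/mol as that of the methyl member: a difference of 1.1 kcal/mol, and the vinyl member lies lower.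

The methyl member's reaction energy less the vinyl member's equals the energy of an exchange on paper, in which the methyl member's reaction runs forwards and the vinyl member's backwards.

The step from the gas phase to the conductor-like model of acetonitrile changes the reaction energy of the vinyl member by -2.4 kcal/mol and that of the methyl member by -1.9 kcal/mol; the difference was +0.6 kcal/mol and becomes +1.1 kcal/mol: a change of 0.5 kcal/mol.

Within the class (837 counted pairs from 758 reactions), by size, reaction energies shift by 1.0 kcal/mol in the median and differences change by 0.5 kcal/mol; eight in ten differences change by no more than 1.3 kcal/mol; a lower member is named in the gas phase in 574 pairs; in the conductor-like model of acetonitrile that member stays lower in 505, gives way in 8, and the call is too close in 61; this pair is one of the pairs counted for the class.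

On a further pair from this class, carry the difference in the gas phase over unchanged; eight times out of ten the difference in the conductor-like model of acetonitrile lies within 1.3 kcal/mol of that; of the 574 ranked pairs the ranking survives in 505; single reaction energies are shifted at least twice as much, 1.0 kcal/mol against 0.5 kcal/mol in the median; agreement between the two settings is counted; the accuracy of the continuum model is a separate matter.

Carried over unchanged, this pair's difference would be off by 0.5 kcal/mol, within the 1.3 kcal/mol allowed; the call is too close in the gas phase; in the conductor-like model of acetonitrile the lower reaction energy belongs to the vinyl member.

How often such an estimate holds was counted on some computed cases of the class; for further cases it may hold less often.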